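`C[S:2][O:5][C:6](C)(C)[C:8]#[C:3]c1c(F)c(F)c(F)c(F)c1F`

Start with what hangs on the reacting atoms. The sulfur S2 carries a methyl group and is tied through O5 to C6. C6 carries two methyl groups of its own. From C6 the chain runs on to the alkyne, C8 and C3, and C3 holds a benzene ring with five fluorine atoms on it. With labels on the reacting atoms, the change is `C[S:2][O:5][C:6](C)(C)[C:8]#[C:3]c1c(F)c(F)c(F)c(F)c1F>>C[S@@:2](=[O:5])[C:3](c1c(F)c(F)c(F)c(F)c1F)=[C:8]=[C:6](C)C`. As drawn, from left to right, this step is a [2,3]-sigmatropic rearrangement of a propargylic sulfenate to an allenyl sulfoxide.

Hold the two sides against each other. C3-S2 forms and C6-O5 breaks. C8-C6 rises to a double bond, and O5-S2 rises to a double bond too. C3-C8 is a triple bond on the left and a double bond on the right. So the sulfur ends up on C3, the carbon with the fluorinated ring, and the oxygen stays on sulfur alone. C6, with its two methyl groups, becomes one end of the allene, and C3 the other. At the saddle point the reacting atoms S2, O5, C6, C8 and C3 form a ring of five atoms.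

A barrier for this step means nothing to me until its level stands beside it. How high is the barrier at each level? How large is the shift from one level to the next, and in which direction? Where does the product lie against the reactant?

The level is B3LYP-D3(BJ)/def2-SVP in the gas phase, the energies are given in electronic energy and a barrier is counted from the minimum at the reactant end of the path, unless something else is named. The saddle point and the minima on both sides were optimised at B3LYP-D3(BJ)/def2-SVP, and every other level here is a single point on those geometries.

The shifts come before the barriers. Start by keeping the functional and changing the basis set. Set against B3LYP-D3(BJ)/def2-SVP, B3LYP-D3(BJ)/def2-TZVP//B3LYP-D3(BJ)/def2-SVP lowers the barrier, counted from the minimum at the reactant end of the path, by 4.4 kcal/mol; both barriers are in electronic energy in the gas phase. Now keep the basis set and change the functional. Set against B3LYP-D3(BJ)/def2-SVP, PBE0-D3(BJ)/def2-SVP//B3LYP-D3(BJ)/def2-SVP raises the barrier, counted from the minimum at the reactant end of the path, by 1.5 kcal/mol; both barriers are in electronic energy in the gas phase. Two levels remain, and they share one functional and differ in basis set. Set against B3LYP-D3(BJ)/def2-SVP, ωB97X-D/6-311+G(d,p)//B3LYP-D3(BJ)/def2-SVP raises the barrier, counted from the minimum at the reactant end of the path, by 6.0 kcal/mol; both barriers are in electronic energy in the gas phase. Set against B3LYP-D3(BJ)/def2-SVP, ωB97X-D/def2-TZVP//B3LYP-D3(BJ)/def2-SVP raises the barrier, counted from the minimum at the reactant end of the path, by 3.4 kcal/mol; both barriers are in electronic energy in the gas phase.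

Now the barriers themselves, the figures that go into a paper, in the same order. Level after level on the same structures (the saddle point and the minima on both sides, from B3LYP-D3(BJ)/def2-SVP), the barrier in electronic energy above the minimum at the reactant end of the path in the gas phase reads 19.7 kcal/mol at B3LYP-D3(BJ)/def2-SVP, 15.3 kcal/mol at B3LYP-D3(BJ)/def2-TZVP, 21.2 kcal/mol at PBE0-D3(BJ)/def2-SVP, 25.7 kcal/mol at ωB97X-D/6-311+G(d,p) and 23.1 kcal/mol at ωB97X-D/def2-TZVP.

The same single points also say where the product lies against the reactant. The starting level has a 9.0 kcal/mol reaction energy in electronic energy between the minima at the two ends of the path at B3LYP-D3(BJ)/def2-SVP in the gas phase. Next in line stand a -3.8 kcal/mol reaction energy in electronic energy between the minima at the two ends of the path at B3LYP-D3(BJ)/def2-TZVP//B3LYP-D3(BJ)/def2-SVP in the gas phase and a 7.7 kcal/mol reaction energy in electronic energy between the minima at the two ends of the path at PBE0-D3(BJ)/def2-SVP//B3LYP-D3(BJ)/def2-SVP in the gas phase. The last two levels give a 7.2 kcal/mol reaction energy in electronic energy between the minima at the two ends of the path at ωB97X-D/6-311+G(d,p)//B3LYP-D3(BJ)/def2-SVP in the gas phase and a -1.6 kcal/mol reaction energy in electronic energy between the minima at the two ends of the path at ωB97X-D/def2-TZVP//B3LYP-D3(BJ)/def2-SVP in the gas phase.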